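The forecaster could see the two drawn structures, the list of bonds that change, and the level and medium of the calculation to come; it could see no energy, no length and no bond order. The reactant is `[H]/N=C\[CH:7]=[CH:9]\[N:5](C)/C(C)=N/[H]` and the product is `[H]/N=C\[C@H:7]1[CH-:9][N@@+:5]1(C)/C(C)=N/[H]`. As drawn, N5 is bonded to C9, and C9 is joined to C7 by a double bond. In the product the bond N5-C7 forms, so a ring of three atoms closes. The product carries a formal positive charge on N5, which now has four substituents, and a formal negative charge on C9.

From these structures the forecaster reasoned that the lone pair on nitrogen would be shared with the neighbouring double bonds and would be poorly available for the new bond. It reasoned that the product would pay for the separation of charge, for the loss of conjugation and for the small ring. The forecaster argued that the imine group on C7 would give no real help to the negative charge on C9. The barrier was therefore expected to be very high. The forecaster concluded that so costly a step should have a saddle point close to the product in character, and that the new bond should already be largely made there and somewhat longer than in the product.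

Now the geometry of the calculation. According to it, the path has a single stage, and the saddle point has a single imaginary frequency of 581i cm-1. The ring atoms at that point show an N5-C7 distance of 1.74 Å at the transition state, to be set beside an N5-C7 distance of 1.50 Å at the product end of the path. For what comes next, by bond order is meant the Wiberg bond order in the IAO basis, by charge the IAO charge, at B3LYP-D3(BJ)/def2-SVP. The calculation gives an N5-C7 bond order of 0.60 at the transition state, and N5-C7 has covered 67% of the way to its product bond order. The two other ring bonds appear with a C9-C7 bond order of 1.22 and an N5-C9 bond order of 0.87. As to the charges, the calculation finds N5 with a charge of -0.11 e at the reactant end of the path and N5 with a charge of -0.02 e at the transition state. For the carbon that receives the new bond it finds C7 with a charge of -0.25 e at the reactant end of the path and C7 with a charge of -0.01 e at the transition state.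

The remaining question is how high the path runs. A convention comes beforehand: unless something else is named, an energy here is an electronic energy at ωB97M-V/def2-TZVP on geometries from B3LYP-D3(BJ)/def2-SVP in the gas phase, and a barrier is counted from the minimum at the reactant end of the path. The calculation gives a barrier of 88.1 kcal/mol in electronic energy above the minimum at the reactant end of the path at ωB97M-V/def2-TZVP//B3LYP-D3(BJ)/def2-SVP in the gas phase. For the step as a whole it gives a reaction energy of 77.9 kcal/mol in electronic energy between the minima at the two ends of the path at ωB97M-V/def2-TZVP//B3LYP-D3(BJ)/def2-SVP in the gas phase.

The verdicts can be taken item by item. On the new bond at the saddle point: the blind forecast of 1.80 Å for N5-C7 at the transition state came out 0.06 Å too long, which counts as a hit. On the position of the saddle point along the path: the blind forecast that the transition state would be late holds: the transition state is late. On the barrier: the blind forecast of 46.0 kcal/mol for the barrier in electronic energy above the minimum at the reactant end of the path at ωB97M-V/def2-TZVP//B3LYP-D3(BJ)/def2-SVP in the gas phase came out 42.1 kcal/mol too low.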